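The ring of reacting atoms at the saddle point of `[CH:2]#[N+:7][O-:1].FC(F)(F)[C:8]#[N:5]>>FC(F)(F)[c:8]1[o:1][n:7][cH:2][n:5]1` has five members: C2, N7 and O1 come from `[CH:2]#[N+:7][O-:1]`, C8 and N5 from `[N:5]#[C:8]C(F)(F)F`. The step drawn here, read from left to right, is a 1,3-dipolar cycloaddition of a nitrile oxide to a nitrile. Two bonds form, C2-N5 and O1-C8. In the nitrile oxide, C2 carries one hydrogen and is triply bonded to N7; N7 bears the formal positive charge and O1 the formal negative charge. In the nitrile, C8 is triply bonded to N5 and bears the trifluoromethyl group. The product `FC(F)(F)[c:8]1[n:5][cH:2][n:7][o:1]1` has its ring closed in the sequence C8, O1, N7, C2, N5, with the trifluoromethyl group on C8 and the hydrogen on C2. C2-N7 and N5-C8, triple as drawn in the reactants, are ring bonds in the product.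

The saddle point and the minima on both sides were optimised at B3LYP-D3(BJ)/def2-SVP; every other level named below is a single point on those geometries. How high is the barrier to closing this ring at that level? What do the other levels give for this saddle point, and for the energy of the whole step? How far does each barrier lie from the value at the level of the optimisation?

Barriers are counted from the separated molecules; unless something else is named they are given in electronic energy, in the gas phase, at B3LYP-D3(BJ)/def2-SVP. For the step as drawn, the calculation finds a 10.6 kcal/mol barrier in electronic energy above the separated molecules at B3LYP-D3(BJ)/def2-SVP in the gas phase. The single point that keeps the basis set of the optimisation yields a 14.3 kcal/mol barrier in electronic energy above the separated molecules at B3LYP/def2-SVP//B3LYP-D3(BJ)/def2-SVP in the gas phase. Two levels share another basis set, and the one with the dispersion term in its name comes to an 11.7 kcal/mol barrier in electronic energy above the separated molecules at PBE0-D3(BJ)/def2-TZVP//B3LYP-D3(BJ)/def2-SVP in the gas phase. The remaining level stands at a 15.6 kcal/mol barrier in electronic energy above the separated molecules at M06-2X/def2-TZVP//B3LYP-D3(BJ)/def2-SVP in the gas phase.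

The whole step, from the two separate molecules to the ring product, has an energy of its own at each level. At the level of the optimisation the step has a -58.4 kcal/mol reaction energy in electronic energy between the separate, relaxed molecules of the two sides at B3LYP-D3(BJ)/def2-SVP in the gas phase. Taken in the same sequence of levels, the single points begin with a -55.3 kcal/mol reaction energy in electronic energy between the separate, relaxed molecules of the two sides at B3LYP/def2-SVP//B3LYP-D3(BJ)/def2-SVP in the gas phase. Next stands a -64.1 kcal/mol reaction energy in electronic energy between the separate, relaxed molecules of the two sides at PBE0-D3(BJ)/def2-TZVP//B3LYP-D3(BJ)/def2-SVP in the gas phase. The sequence closes with a -60.2 kcal/mol reaction energy in electronic energy between the separate, relaxed molecules of the two sides at M06-2X/def2-TZVP//B3LYP-D3(BJ)/def2-SVP in the gas phase.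

The open question is now the distance of each barrier from the value at the level of the optimisation, level by level in the same sequence. In electronic energy in the gas phase, the change from B3LYP-D3(BJ)/def2-SVP to B3LYP/def2-SVP//B3LYP-D3(BJ)/def2-SVP raises the barrier, counted from the separated molecules, by 3.7 kcal/mol. For the next level, in electronic energy in the gas phase, the change from B3LYP-D3(BJ)/def2-SVP to PBE0-D3(BJ)/def2-TZVP//B3LYP-D3(BJ)/def2-SVP raises the barrier, counted from the separated molecules, by 1.1 kcal/mol. For the remaining level, in electronic energy in the gas phase, the change from B3LYP-D3(BJ)/def2-SVP to M06-2X/def2-TZVP//B3LYP-D3(BJ)/def2-SVP raises the barrier, counted from the separated molecules, by 5.0 kcal/mol.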